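`[c:10]1([C:7]#N)c(nc2n(-c3ccccc3)nc([c:6]2[c:1]1-[c:8]1[cH:4]ccc[c:9]1[Cl:5])[CH3:2])-c1ccc(CC)cc1`

A pyrazole ring and a pyridine ring share one edge and form the fused core of this molecule. A pyrazole nitrogen carries a phenyl ring, and the pyrazole carbon next to C6 carries a methyl group. The pyridine ring carries an ethylphenyl ring, with the ethyl group opposite the bond to the core, as well as a cyano group and a chlorophenyl ring. The structure is `[c:10]1([C:7]#N)c(nc2n(-c3ccccc3)nc([c:6]2[c:1]1-[c:8]1[cH:4]ccc[c:9]1[Cl:5])[CH3:2])-c1ccc(CC)cc1`. The moving part is the bond C1-C8, which joins the chlorophenyl ring to the pyridine ring. What happens here is a biaryl-type turn through the plane. Of the four atoms beside the axis, C6 belongs to a fused ring, C10 bears a cyano group, C9 bears a chlorine and C4 bears a hydrogen. The origin of both energies and geometries is OrbMol v2 (a neural network potential).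

The forecaster reasoned from the drawing alone. With both flanks of the core occupied, the chlorophenyl ring was taken to stand almost square to the core, though a single chlorine and a slim nitrile seemed to allow an angle a little short of square. In the in-plane form, the chlorine had to slide past the nitrile carbon C7, and this was judged the harder contact, softened by a linear group, narrow at its base, that could bend away in the plane. The forecaster put that contact somewhat below the cost of a pair of chlorines passing each other. The hydrogen on C4 pressing towards the methyl group was counted as a real further charge, only partly relieved by the way the pyrazole ring splayed that methyl outward, for the group could spin yet hardly retreat. Bent exocyclic bonds, an opened angle at C1 and a buckled core were foreseen at the saddle point. The sum pointed to slow turning about the bond, short of a fully locked axis.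

The calculated path is read first through its geometry, then through its energies. At the top the angle between the two ring planes comes to 9°; it is about 75° at the outset and about 75° at the finish. For the twist at the start the forecast stood at 78°, about 3° too wide. Three further readings follow the bond and its surroundings along the path. C1-C8 runs from 1.49 Å at the outset to 1.50 Å at the top and to 1.49 Å at the finish. At the outset the angle C6-C1-C8 is 122°, at the top 119°, at the finish 122°. The dihedral angle C6-C1-C8-C9 measures 177° at the top. The remaining geometry concerns the groups on both flanks. At the top C6 faces C4 and C10 faces C9. Here H2 belongs to the methyl group on the pyrazole ring, and C7 is the cyano carbon on C10. Where C6 passes C4, H2···H4 closes to 2.10 Å at the top. At the top, where C10 meets C9, C7···Cl5 is down to 2.79 Å. The energies complete the account. The potential approximates ωB97M-V/def2-TZVPD. Every energy below refers to this single path. The scale is gas-phase electronic energy, from the starting form. The path crosses a saddle point 32.8 kcal/mol above the start. The barrier belongs to a single starting conformer. On the barrier the forecaster said 21.0 kcal/mol, which is 11.8 kcal/mol too low. The end lies at 0.3 kcal/mol against the start, which counts as level. Only this passage was computed, not the one that brings C6 past C9.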